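`C=[CH:5][C:7](C)(C)[C:4](=O)[OH:9]`

Which bonds, C5-O9, C7-C5 and C4-O9 among them, have to be made and broken in `C=[CH:5][C:7](C)(C)[C:4](=O)[OH:9]>>C[C:7](C)=[C:4]=O.C=[CH:5][OH:9]`, and what does that step look like from its structures? What changes in this step is this: a carbon-oxygen bond forms, a carbon-carbon bond breaks, a carbon-oxygen bond breaks and a carbon-carbon single bond becomes a double bond; the class of this step holds steps that start from one molecule, taken from two public data sets and computed anew, that share one pattern of such changes with it. For the class it counts which bonds change and which of them share an atom, nothing else in the molecule; no member has more than 10 non-hydrogen atoms. The reactant `C=[CH:5][C:7](C)(C)[C:4](=O)[OH:9]` is a carboxylic acid. C4 is its carboxyl carbon, bearing a doubly bonded oxygen and the hydroxyl oxygen O9. C4 is bonded to C7, a quaternary carbon that also bears two methyl groups and C5. C5 is the inner carbon of a vinyl group, and its other end is a terminal methylene carbon. O9 and C5 are joined through C4 and C7. The hydroxyl group passes from C4 to C5: C5-O9 forms and C4-O9 breaks. C7-C5 breaks, and C7-C4 rises to a double bond. At the saddle point the reacting atoms C4, C5, C7 and O9 form a ring of four atoms. Two molecules leave the step. One is dimethylketene, `C[C:7](C)=[C:4]=O`: C7 now bears the two methyl groups and a double bond to C4, and C4 has double bonds to C7 and to its one oxygen. The other is vinyl alcohol, `C=[CH:5][OH:9]`: C5 now bears the hydroxyl oxygen O9. Counted from the minimum at the reactant end of the path: electronic energies, gas phase, geometries from B3LYP-D3(BJ)/def2-SVP throughout. This step's barrier reads 98.3 kcal/mol at M06-2X/def2-TZVP and 96.9 kcal/mol at ωB97M-V/def2-TZVP, a move by -1.4 kcal/mol. Its class, 343 steps computed alike, has a median of -2.2 kcal/mol for that change, with eight of ten from -3.1 kcal/mol to -0.5 kcal/mol: this step lies inside that span. With the median of the class added, the barrier at M06-2X/def2-TZVP met the one at ωB97M-V/def2-TZVP within 1.7 kcal/mol in eight of ten or more of the counted steps; the same sum and allowance serve for a next step computed alike. Left as it stands, this step's 98.3 kcal/mol at M06-2X/def2-TZVP lies 1.4 kcal/mol from its barrier at ωB97M-V/def2-TZVP; adding the median gives 96.1 kcal/mol and leaves 0.8 kcal/mol: within the allowance. This step is itself among the 343 steps counted.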